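Take `C[Si](C)(C)/[C:5](=[CH:1]/[CH-:3][N+:8](C)=[CH2:7])[CH3:6]>>C[Si](C)(C)[C:5](/[CH:1]=[CH:3]\[N:8](C)[CH3:7])=[CH2:6]`: the two bonds to account for are H6-C6, which breaks, and H6-C7, which forms. The step drawn here, read from left to right, is a [1,6] shift of hydrogen from a methyl group, cis to the dipole on the far carbon of the vinyl group, to the methylene end of a vinyl azomethine ylide, giving an N-methyl-1-aminodiene. Reading the drawing, C6 is the methyl carbon on C5, and C5 also carries the trimethylsilyl group. C7 is the methylene carbon on the positively charged N8. So the hydrogen H6 has to pass from one end of the chain C6, C5, C1, C3, N8, C7 to the other. The skeleton changes with it: C6-C5 rises to a double bond and C1-C3 rises to a double bond, while C5-C1 drops to a single bond and N8-C7 drops to a single bond. The negative charge drawn on C3 and the positive charge on N8 disappear, and the product carries no formal charges.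

Anyone planning around this step has two questions. How high is the climb to the saddle point, and what is the energy of the whole step? A third question comes with them: how far do those numbers differ from level to level on the same structures?

The saddle point and the minima on both sides were optimised at B3LYP-D3(BJ)/def2-SVP, and every other level here is a single point on those geometries. Here the level is B3LYP-D3(BJ)/def2-SVP in the gas phase, energies are told in electronic energy and a barrier is measured from the reactant at its lowest located minimum, save where something else is named. The calculation gives a 6.6 kcal/mol barrier in electronic energy above the reactant at its lowest located minimum at B3LYP-D3(BJ)/def2-SVP in the gas phase. Counted through to the product, the step comes to a -18.1 kcal/mol reaction energy in electronic energy between the reactant and the product, each at its lowest located minimum at B3LYP-D3(BJ)/def2-SVP in the gas phase.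

Begin the other levels with the one that shares its functional's name, which has an 8.5 kcal/mol barrier in electronic energy above the reactant at its lowest located minimum at B3LYP/6-31G(d)//B3LYP-D3(BJ)/def2-SVP in the gas phase. For the whole step, that single point has a -17.7 kcal/mol reaction energy in electronic energy between the reactant and the product, each at its lowest located minimum at B3LYP/6-31G(d)//B3LYP-D3(BJ)/def2-SVP in the gas phase. Going from B3LYP-D3(BJ)/def2-SVP to B3LYP/6-31G(d)//B3LYP-D3(BJ)/def2-SVP, in electronic energy in the gas phase, raises the barrier, counted from the reactant at its lowest located minimum, by 1.9 kcal/mol.

Next comes another functional on the basis set of the geometry's own level, with a 4.7 kcal/mol barrier in electronic energy above the reactant at its lowest located minimum at PBE0-D3(BJ)/def2-SVP//B3LYP-D3(BJ)/def2-SVP in the gas phase. The whole step there comes to a -18.5 kcal/mol reaction energy in electronic energy between the reactant and the product, each at its lowest located minimum at PBE0-D3(BJ)/def2-SVP//B3LYP-D3(BJ)/def2-SVP in the gas phase. Going from B3LYP-D3(BJ)/def2-SVP to PBE0-D3(BJ)/def2-SVP//B3LYP-D3(BJ)/def2-SVP, in electronic energy in the gas phase, lowers the barrier, counted from the reactant at its lowest located minimum, by 1.9 kcal/mol.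

The next two levels share one basis set. The first of them has a 9.2 kcal/mol barrier in electronic energy above the reactant at its lowest located minimum at M06-2X/def2-TZVP//B3LYP-D3(BJ)/def2-SVP in the gas phase, and for the whole step it has a -20.7 kcal/mol reaction energy in electronic energy between the reactant and the product, each at its lowest located minimum at M06-2X/def2-TZVP//B3LYP-D3(BJ)/def2-SVP in the gas phase. Going from B3LYP-D3(BJ)/def2-SVP to M06-2X/def2-TZVP//B3LYP-D3(BJ)/def2-SVP, in electronic energy in the gas phase, raises the barrier, counted from the reactant at its lowest located minimum, by 2.6 kcal/mol. The second has an 8.0 kcal/mol barrier in electronic energy above the reactant at its lowest located minimum at ωB97M-V/def2-TZVP//B3LYP-D3(BJ)/def2-SVP in the gas phase, and for the whole step it has a -23.3 kcal/mol reaction energy in electronic energy between the reactant and the product, each at its lowest located minimum at ωB97M-V/def2-TZVP//B3LYP-D3(BJ)/def2-SVP in the gas phase. Going from B3LYP-D3(BJ)/def2-SVP to ωB97M-V/def2-TZVP//B3LYP-D3(BJ)/def2-SVP, in electronic energy in the gas phase, raises the barrier, counted from the reactant at its lowest located minimum, by 1.4 kcal/mol.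

The final level has a basis set of its own and gives a 6.6 kcal/mol barrier in electronic energy above the reactant at its lowest located minimum at ωB97X-D/6-311+G(d,p)//B3LYP-D3(BJ)/def2-SVP in the gas phase. The whole step there comes to a -23.0 kcal/mol reaction energy in electronic energy between the reactant and the product, each at its lowest located minimum at ωB97X-D/6-311+G(d,p)//B3LYP-D3(BJ)/def2-SVP in the gas phase. Going from B3LYP-D3(BJ)/def2-SVP to ωB97X-D/6-311+G(d,p)//B3LYP-D3(BJ)/def2-SVP, in electronic energy in the gas phase, moves the barrier, counted from the reactant at its lowest located minimum, by 0.0 kcal/mol: the two values count as about the same.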